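`C[C:4](=[O:9])[CH:2](O)[C:8](N)=O`

Two bonds carry this rearrangement: C8-O9 forms and C8-C2 breaks. The carbamoyl carbon C8 leaves the carbinol carbon C2 and ends up on O9, the oxygen of the neighbouring ketone. The starting material is `C[C:4](=[O:9])[CH:2](O)[C:8](N)=O`, a hydroxy ketone with a primary amide on the same carbon as the hydroxyl group. The product is `C/[C:4]([O:9][C:8](N)=O)=[CH:2]\O`, an enol carbamate.

The rest of the bookkeeping reads straight off the drawings. C4-O9 drops to a single bond, and C4-C2 rises to a double bond. C2 keeps its hydroxyl group and its hydrogen, C4 keeps its methyl group, and the amino group stays on C8 throughout. The whole event is a shift of one group from carbon to oxygen across the C2-C4-O9 unit. At the saddle point the reacting atoms form a ring of four atoms: C8, C2, C4 and O9.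

For somebody who wants to use such a result, the questions are plain ones. How high is the barrier for pushing an amide carbon through that ring? What number does each level of theory give for it? And what does the product cost against the starting material?

The geometries of the saddle point and of the minima on both sides were optimised at B3LYP-D3(BJ)/def2-SVP, and the other levels are single points on those geometries. A word on conventions comes next: what follows is electronic energy at B3LYP-D3(BJ)/def2-SVP in the gas phase wherever nothing else is named, with each barrier counted from the minimum at the reactant end of the path.

For the barrier, on the geometries optimised at B3LYP-D3(BJ)/def2-SVP, the saddle point's and those of the minima on both sides, the barrier in electronic energy above the minimum at the reactant end of the path in the gas phase comes to 72.0 kcal/mol at B3LYP-D3(BJ)/def2-SVP, 71.8 kcal/mol at B3LYP/def2-SVP and 74.4 kcal/mol at M06-2X/def2-TZVP.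

Now the reaction energies, in the same order of levels. The geometry's own level gives a 14.6 kcal/mol reaction energy in electronic energy between the minima at the two ends of the path at B3LYP-D3(BJ)/def2-SVP in the gas phase. With the dispersion term left off, the calculation finds a 13.5 kcal/mol reaction energy in electronic energy between the minima at the two ends of the path at B3LYP/def2-SVP//B3LYP-D3(BJ)/def2-SVP in the gas phase. The third level returns a 12.1 kcal/mol reaction energy in electronic energy between the minima at the two ends of the path at M06-2X/def2-TZVP//B3LYP-D3(BJ)/def2-SVP in the gas phase.

What remains is the set of shifts in the barrier against the geometry's own level. As for the dispersion correction, at B3LYP-D3(BJ)/def2-SVP, in electronic energy, the D3(BJ) dispersion term moves the barrier, counted from the minimum at the reactant end of the path, by 0.2 kcal/mol, which counts as about the same. As for the other level, in electronic energy in the gas phase, the change from B3LYP-D3(BJ)/def2-SVP to M06-2X/def2-TZVP//B3LYP-D3(BJ)/def2-SVP raises the barrier, counted from the minimum at the reactant end of the path, by 2.4 kcal/mol.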